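`C=C[C:9]#[N+:8][O-:7].CO[C@@H](C)[CH:2]=[O:5]`

The ring of atoms in which the bonds change has five members at the saddle point, C9, N8, O7, C2 and O5, in the reaction `C=C[C:9]#[N+:8][O-:7].CO[C@@H](C)[CH:2]=[O:5]>>C=C[C:9]1=[N:8][O:7][C@H:2]([C@H](C)OC)[O:5]1`. As drawn, from left to right, this step is a 1,3-dipolar cycloaddition of a nitrile oxide to a carbonyl group. In the left-hand molecule, C9 carries the vinyl group and is triply bonded to N8. N8 bears a positive formal charge and is joined to O7, which bears a negative one. The second molecule brings the aldehyde carbon C2, doubly bonded to O5 and attached to a carbon that holds a methoxy group and a methyl group. Two bonds form, C9-O5 and O7-C2. O5-C2 drops to a single bond, and C9-N8 is drawn as a double bond in the product.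

What is the barrier to this step, what is its reaction energy, and how far do these numbers differ from one level to another? The saddle point and the minima on both sides were optimised at B3LYP-D3(BJ)/def2-SVP, and each further level is a single point on those geometries. The level is B3LYP-D3(BJ)/def2-SVP in the gas phase and the energies are given in electronic energy, unless something else is named; a barrier is counted from the separated molecules. On the geometries optimised at B3LYP-D3(BJ)/def2-SVP, the saddle point's and those of the minima on both sides, the barrier in electronic energy above the separated molecules in the gas phase comes to 7.8 kcal/mol at B3LYP-D3(BJ)/def2-SVP, 10.7 kcal/mol at B3LYP-D3(BJ)/def2-TZVP, 11.9 kcal/mol at M06-2X/6-311+G(d,p), 10.7 kcal/mol at PBE0-D3(BJ)/def2-TZVP, 11.5 kcal/mol at ωB97X-D/def2-SVP and 14.3 kcal/mol at ωB97X-D/def2-TZVP. For the two sides of the step, the geometry's own level yields a reaction energy in electronic energy between the separate, relaxed molecules of the two sides at B3LYP-D3(BJ)/def2-SVP in the gas phase that comes to -36.1 kcal/mol.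

The next level in line keeps the functional and changes the basis set. Set against B3LYP-D3(BJ)/def2-SVP, B3LYP-D3(BJ)/def2-TZVP//B3LYP-D3(BJ)/def2-SVP raises the barrier, counted from the separated molecules, by 2.9 kcal/mol, both in electronic energy in the gas phase. Between the two sides, the calculation then has a reaction energy in electronic energy between the separate, relaxed molecules of the two sides at B3LYP-D3(BJ)/def2-TZVP//B3LYP-D3(BJ)/def2-SVP in the gas phase that comes to -32.0 kcal/mol.

The level after it keeps that basis set and changes the functional. Set against B3LYP-D3(BJ)/def2-SVP, PBE0-D3(BJ)/def2-TZVP//B3LYP-D3(BJ)/def2-SVP raises the barrier, counted from the separated molecules, by 2.9 kcal/mol, both in electronic energy in the gas phase. The two sides of the step are separated here by a reaction energy in electronic energy between the separate, relaxed molecules of the two sides at PBE0-D3(BJ)/def2-TZVP//B3LYP-D3(BJ)/def2-SVP in the gas phase that comes to -39.6 kcal/mol.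

Next in the series stands a level with a functional and a basis set of its own. Set against B3LYP-D3(BJ)/def2-SVP, M06-2X/6-311+G(d,p)//B3LYP-D3(BJ)/def2-SVP raises the barrier, counted from the separated molecules, by 4.1 kcal/mol, both in electronic energy in the gas phase. The corresponding figure for the two sides is a reaction energy in electronic energy between the separate, relaxed molecules of the two sides at M06-2X/6-311+G(d,p)//B3LYP-D3(BJ)/def2-SVP in the gas phase that comes to -41.7 kcal/mol.

The last functional appears with two basis sets, and the one shared with the geometry's own level comes up for inspection here. Set against B3LYP-D3(BJ)/def2-SVP, ωB97X-D/def2-SVP//B3LYP-D3(BJ)/def2-SVP raises the barrier, counted from the separated molecules, by 3.7 kcal/mol, both in electronic energy in the gas phase. Its entry for the two sides is a reaction energy in electronic energy between the separate, relaxed molecules of the two sides at ωB97X-D/def2-SVP//B3LYP-D3(BJ)/def2-SVP in the gas phase that comes to -40.8 kcal/mol.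

There remains the pairing of that functional with the basis set of the second level in the series. Set against B3LYP-D3(BJ)/def2-SVP, ωB97X-D/def2-TZVP//B3LYP-D3(BJ)/def2-SVP raises the barrier, counted from the separated molecules, by 6.5 kcal/mol, both in electronic energy in the gas phase. For the two sides of the step, the calculation closes the series with a reaction energy in electronic energy between the separate, relaxed molecules of the two sides at ωB97X-D/def2-TZVP//B3LYP-D3(BJ)/def2-SVP in the gas phase that comes to -37.2 kcal/mol.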